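Take the groups at the reacting atoms as drawn in `O=[C:8]([N:4]=[N+:3]=[N-:1])[c:6]1cccc(-c2cccnc2)c1>>[N:1]#[N:3].O=[C:8]=[N:4][c:6]1cccc(-c2cccnc2)c1`: C8 carries a doubly bonded oxygen, the azide chain through N4, and a benzene ring through C6. As drawn, from left to right, this step is a Curtius rearrangement.

What is the starting molecule? It is the acyl azide `[N-:1]=[N+:3]=[N:4][C:8](=O)[c:6]1cccc(-c2cccnc2)c1`. Its benzene ring has two substituents: the acyl azide group on C6, and a pyridine ring meta to C6, joined to the benzene ring by a carbon-carbon bond. Both rings are six-membered, and the pyridine ring has one nitrogen.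

Which nitrogen is which? Read along the azide chain and you meet N4, then N3, then N1. N4 has a single bond to C8 and a double bond to N3. N3 carries the formal positive charge, N1 carries the formal negative charge, and a double bond joins them. C6 is a ring carbon, bonded to C8 and to its two ring neighbours.

Which bonds must change? Two bonds break, C6-C8 and N4-N3, and one new bond forms, C6-N4. The ring carbon C6 therefore exchanges C8 for N4 as its partner outside the ring.

What is new in the products? One product is dinitrogen, `[N:1]#[N:3]`, where N3-N1 rises to a triple bond. The other is the isocyanate `O=[C:8]=[N:4][c:6]1cccc(-c2cccnc2)c1`, where C8-N4 rises to a double bond. C8 now bears two double bonds, one to oxygen and one to N4, and N4 bears the benzene ring at C6. The pyridine ring remains on the benzene ring, meta to C6.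

Both barriers are electronic energies in the gas phase, counted from the reactant at its lowest located minimum, on geometries from B3LYP-D3(BJ)/def2-SVP. At B3LYP/def2-SVP this step's barrier is 40.6 kcal/mol, at B3LYP-D3(BJ)/def2-SVP 41.0 kcal/mol: a move by +0.4 kcal/mol. Among the 203 steps of its class computed alike the median move is +0.3 kcal/mol; between -0.2 kcal/mol and +0.6 kcal/mol lie eight of ten: this step lies inside that span. Between B3LYP/def2-SVP and B3LYP-D3(BJ)/def2-SVP the class's median move is small, +0.3 kcal/mol: on a next step of this class computed alike it is the allowance that counts: 0.5 kcal/mol around the barrier at B3LYP/def2-SVP with the median added, as in eight of ten or more of these steps. Tried on this step: 40.9 kcal/mol expected, 41.0 kcal/mol found at B3LYP-D3(BJ)/def2-SVP: off by 0.1 kcal/mol, inside the allowance. B3LYP-D3(BJ)/def2-SVP puts this step's barrier too high: on the same geometries ωB97M-V/def2-TZVP gives 31.8 kcal/mol.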